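`C/[N:4]=[N+:3](\C)[N-:9]C(=O)C(F)(F)F.c1csc([C:2]#[CH:5])c1>>C[N:4]1[N:3](C)[N:9](C(=O)C(F)(F)F)[CH:5]=[C:2]1c1cccs1`

`CC(=O)[N-:9]/[N+:3](C)=[N:4]/C.c1csc([C:2]#[CH:5])c1>>CC(=O)[N:9]1[N:3](C)[N:4](C)[C:2](c2cccs2)=[CH:5]1`

The pair shown is made of two reactions of a single class: from left to right as drawn, a 1,3-dipolar cycloaddition of an azimine to an alkyne each time.

The single change between the two reactions is the group on N9: the trifluoroacetyl member carries a trifluoroacetyl group there, the acetyl member an acetyl group, and the three fluorine atoms of the one stand as three hydrogen atoms in the other. The left-hand side of each reaction holds two molecules. One is the azimine, a chain of the three nitrogen atoms N4, N3 and N9, with a methyl group on N4, a methyl group and a formal positive charge on N3, and the changed group and a formal negative charge on N9. The other is a terminal alkyne: C2 bears a thiophene ring and C5 bears a hydrogen atom. The right-hand side of each reaction holds one molecule, a five-membered ring of N4, N3, N9, C5 and C2 with no formal charges. Two bonds form in both reactions, N4-C2 and N9-C5. N4-N3 drops to a single bond and C2-C5 drops to a double bond. None of the bonds drawn on the left-hand side is lost outright. On both sides the carbonyl carbon of the changed group is bonded directly to N9, the end of the nitrogen chain on the left-hand side and a ring atom on the right-hand side. The group therefore sits on an atom whose bonds change. The fluorine or hydrogen atoms that differ stand three bonds from N9, on the carbon beyond the carbonyl carbon.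

The same structures, those optimised at B3LYP-D3(BJ)/def2-SVP, are used at both levels; for both members the reaction energy is taken between the separate, relaxed molecules of the two sides, right-hand side less left-hand side; reaction energies are ranked with their signs, the more negative being the lower, and not ranked at 1.0 kcal/mol or less apart; what is compared throughout is the electronic reaction energy in the gas phase. At B3LYP/def2-SVP the trifluoroacetyl member shows a reaction energy of -57.3 kcal/mol, the acetyl member one of -59.6 kcal/mol: the acetyl member is lower in reaction energy by 2.3 kcal/mol. For the reaction energy at B3LYP-D3(BJ)/def2-SVP the calculation returns -66.7 kcal/mol for the trifluoroacetyl member and -68.6 kcal/mol for the acetyl member: the acetyl member is lower in reaction energy by 1.9 kcal/mol. The difference, the acetyl member's reaction energy less the trifluoroacetyl member's, is itself a reaction energy: that of a formal exchange, the acetyl member's reaction run forwards and the trifluoroacetyl member's run backwards. The step from B3LYP/def2-SVP to B3LYP-D3(BJ)/def2-SVP changes the reaction energy of the trifluoroacetyl member by -9.4 kcal/mol and that of the acetyl member by -9.0 kcal/mol; the difference between the two changes by 0.4 kcal/mol, from -2.3 kcal/mol to -1.9 kcal/mol. The count for this class covers 570 pairs built from 377 reactions: one reaction energy shifts by 8.0 kcal/mol and a pair's difference by 0.4 kcal/mol (median sizes); in eight pairs out of ten the difference changes by 0.9 kcal/mol at most; a lower member is named at B3LYP/def2-SVP in 460 pairs; at B3LYP-D3(BJ)/def2-SVP that member stays lower in 424, gives way in none, and the call is too close in 36; this pair is part of that count. If a further pair from the class is to be judged, no correction is applied: the difference at B3LYP/def2-SVP is taken over at B3LYP-D3(BJ)/def2-SVP, and eight times out of ten that misses by 0.9 kcal/mol or less; of the 460 ranked pairs the ranking survives in 424; single reaction energies are shifted at least twice as much, 8.0 kcal/mol against 0.4 kcal/mol in the median; whether either level is right in itself, these counts do not say. Carried over unchanged, this pair's difference would be off by 0.4 kcal/mol, within the 0.9 kcal/mol allowed; and the acetyl member keeps the lower reaction energy from B3LYP/def2-SVP to B3LYP-D3(BJ)/def2-SVP.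

How often such an estimate holds was counted on some computed cases of the class; for further cases it may hold less often.

With the geometries unchanged, a better level, ωB97M-V/def2-TZVP, gives reaction energies of -64.0 kcal/mol for the trifluoroacetyl member and -66.8 kcal/mol for the acetyl member.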